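`FC(F)(F)c1ccc([N:2]=[N+:1]=[N-:5])cc1.C[CH:4]=[CH2:6]>>C[C@@H:4]1[N:2](c2ccc(C(F)(F)F)cc2)[N:1]=[N:5][CH2:6]1`

`FC(F)(F)c1ccc([N:2]=[N+:1]=[N-:5])cc1.CO[CH:4]=[CH2:6]>>CO[C@@H:4]1[N:2](c2ccc(C(F)(F)F)cc2)[N:1]=[N:5][CH2:6]1`

The two reactions shown share their class: either one, taken from left to right as drawn, is a 1,3-dipolar cycloaddition of an azide to an alkene.

The single change between the two structures is the group on C4: the methyl member carries a methyl group there, and the methoxy member a methoxy group, bonded to C4 through its oxygen. On the left-hand side of each reaction stand two molecules. One of them is para-trifluoromethylphenyl azide in both members: a chain of three nitrogen atoms, N2, N1 and N5, with the aryl group on N2, a positive formal charge on N1 and a negative one on N5. The other is an alkene with its double bond between C4 and C6, where C6 is a methylene end: propene in the methyl member, methyl vinyl ether in the methoxy member. On the right-hand side of each reaction stands one molecule, with a ring of five atoms that runs N2, N1, N5, C6, C4. This side has two bonds that the left-hand side lacks: N2-C4 and N5-C6 form. C4-C6 drops to a single bond, and N2-N1 drops to a single bond. The formal charges on N1 and N5 are gone. On the left-hand side the changed group sits on C4, a carbon of the double bond. On the right-hand side it sits on the same atom, now a ring carbon joined to N2 and C6, and N1 and N5 lie further off.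

Reactants and products keep their gas-phase structures, and the solvent model is applied to these in a single-point calculation; two reaction energies within 1.0 kcal/mol of each other are too close to call; otherwise the more negative one is named as the lower; the level B3LYP-D3(BJ)/def2-SVP and electronic energy are common to the four reaction energies; either member's reaction energy is a difference between the separate, relaxed molecules of the two sides: right-hand side less left-hand side.

The methyl member's reaction energy in the gas phase amounts to -29.3 kcal/mol, the methoxy member's to -28.9 kcal/mol: too close to call, the difference being 0.4 kcal/mol.

The methyl member has a reaction energy of -31.7 kcal/mol in a conductor-like polarizable continuum model of acetonitrile, the methoxy member one of -30.1 kcal/mol: a difference of 1.6 kcal/mol, and the methyl member lies lower.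

The methoxy member's reaction energy less the methyl member's equals the energy of an exchange on paper, in which the methoxy member's reaction runs forwards and the methyl member's backwards.

The methyl member's reaction energy shifts by -2.4 kcal/mol between the gas phase and the conductor-like model of acetonitrile; the methoxy member's shifts by -1.2 kcal/mol; the difference reads +0.4 kcal/mol in the gas phase and +1.6 kcal/mol in the conductor-like model of acetonitrile and so changes by 1.2 kcal/mol.

From 758 reactions of this class 837 pairs were formed and counted: one reaction energy shifts by 1.0 kcal/mol and a pair's difference by 0.5 kcal/mol (median sizes); in eight pairs out of ten the difference changes by 1.3 kcal/mol at most; a lower member can be named in the gas phase in 574 pairs: in the conductor-like model of acetonitrile the same member is lower in 505, the other in 8, and the call is too close in 61; this pair was itself counted for the class.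

If a pair is a new one of this class, carry the difference in the gas phase over unchanged; eight times out of ten the difference in the conductor-like model of acetonitrile lies within 1.3 kcal/mol of that; in 505 of the 574 ranked pairs the lower member stays the same; for a single reaction energy the median shift is 1.0 kcal/mol: at least twice a difference's 0.5 kcal/mol; the counts compare one setting with the other and give no verdict on the continuum model.

Held against that rule, this pair's difference changes by 1.2 kcal/mol, within the rule's 1.3 kcal/mol; the call is too close in the gas phase; in the conductor-like model of acetonitrile the lower reaction energy belongs to the methyl member.

How often such an estimate holds was counted on some computed cases of the class; for further cases it may hold less often.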